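A: In `CC[N:6]1[CH2:9][CH2:7][C:4]1=O`, C7-C4 and C9-N6 have to break, while C7-C9 rises to a double bond and N6-C4 rises to a double bond. Nothing new has to be made between atoms that start out unbonded.

B: And what is left when the four-membered ring opens?

A: The ethyl group stays on N6 and the oxygen stays on C4, which gives `CCN=C=O`, while C7 and C9 leave as `C=C`. As drawn, from left to right, this step is a [2+2] cycloreversion of a beta-lactam to an alkene and an isocyanate.

B: At which level was the geometry found?

A: The saddle point and the minima on both sides were optimised at B3LYP-D3(BJ)/def2-SVP. Every other level here is a single point on those geometries.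

B: Then the open questions. How high is the saddle point above the reactant, what does the reaction cost, and how far do those numbers differ from one level to another?

A: We start at the geometry's own level. Unless something else is named, an energy here is an electronic energy at B3LYP-D3(BJ)/def2-SVP in the gas phase, and a barrier is counted from the reactant at its lowest located minimum. The calculation finds a barrier in electronic energy above the reactant at its lowest located minimum at B3LYP-D3(BJ)/def2-SVP in the gas phase that comes to 58.6 kcal/mol. For the two sides it has a reaction energy of 18.9 kcal/mol in electronic energy between the separate, relaxed molecules of the two sides at B3LYP-D3(BJ)/def2-SVP in the gas phase.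

B: On to the next level. What barrier comes out?

A: On those geometries, the calculation yields a barrier in electronic energy above the reactant at its lowest located minimum at M06-2X/6-31G(d)//B3LYP-D3(BJ)/def2-SVP in the gas phase that comes to 63.2 kcal/mol. Going from B3LYP-D3(BJ)/def2-SVP to M06-2X/6-31G(d)//B3LYP-D3(BJ)/def2-SVP, in electronic energy in the gas phase, raises the barrier, counted from the reactant at its lowest located minimum, by 4.6 kcal/mol.

B: And the reaction energy there?

A: The calculation arrives at a reaction energy of 22.7 kcal/mol in electronic energy between the separate, relaxed molecules of the two sides at M06-2X/6-31G(d)//B3LYP-D3(BJ)/def2-SVP in the gas phase.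

B: Now a level that keeps the basis set of the geometry's level. What is the barrier?

A: In the calculation it is a barrier in electronic energy above the reactant at its lowest located minimum at PBE0-D3(BJ)/def2-SVP//B3LYP-D3(BJ)/def2-SVP in the gas phase that comes to 65.7 kcal/mol. Going from B3LYP-D3(BJ)/def2-SVP to PBE0-D3(BJ)/def2-SVP//B3LYP-D3(BJ)/def2-SVP, in electronic energy in the gas phase, raises the barrier, counted from the reactant at its lowest located minimum, by 7.1 kcal/mol. For the two sides, the same geometries carry a reaction energy of 27.9 kcal/mol in electronic energy between the separate, relaxed molecules of the two sides at PBE0-D3(BJ)/def2-SVP//B3LYP-D3(BJ)/def2-SVP in the gas phase.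

B: Change the basis set of that level and keep the rest. Where does the saddle point stand now?

A: Here the computed answer is a barrier in electronic energy above the reactant at its lowest located minimum at PBE0-D3(BJ)/def2-TZVP//B3LYP-D3(BJ)/def2-SVP in the gas phase that comes to 60.7 kcal/mol. Going from B3LYP-D3(BJ)/def2-SVP to PBE0-D3(BJ)/def2-TZVP//B3LYP-D3(BJ)/def2-SVP, in electronic energy in the gas phase, raises the barrier, counted from the reactant at its lowest located minimum, by 2.1 kcal/mol. The two sides show a reaction energy of 22.8 kcal/mol in electronic energy between the separate, relaxed molecules of the two sides at PBE0-D3(BJ)/def2-TZVP//B3LYP-D3(BJ)/def2-SVP in the gas phase.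

B: That leaves two levels. Start with the one on the basis set of the geometry's level. What does it say about the saddle point?

A: It comes out with a barrier in electronic energy above the reactant at its lowest located minimum at ωB97X-D/def2-SVP//B3LYP-D3(BJ)/def2-SVP in the gas phase that comes to 67.9 kcal/mol. Going from B3LYP-D3(BJ)/def2-SVP to ωB97X-D/def2-SVP//B3LYP-D3(BJ)/def2-SVP, in electronic energy in the gas phase, raises the barrier, counted from the reactant at its lowest located minimum, by 9.3 kcal/mol. The reaction side carries a reaction energy of 24.9 kcal/mol in electronic energy between the separate, relaxed molecules of the two sides at ωB97X-D/def2-SVP//B3LYP-D3(BJ)/def2-SVP in the gas phase.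

B: And the other one, for both numbers?

A: On the same geometries, the calculation returns a barrier in electronic energy above the reactant at its lowest located minimum at ωB97X-D/def2-TZVP//B3LYP-D3(BJ)/def2-SVP in the gas phase that comes to 62.5 kcal/mol. Going from B3LYP-D3(BJ)/def2-SVP to ωB97X-D/def2-TZVP//B3LYP-D3(BJ)/def2-SVP, in electronic energy in the gas phase, raises the barrier, counted from the reactant at its lowest located minimum, by 3.9 kcal/mol. For the two sides, the computed result is a reaction energy of 19.0 kcal/mol in electronic energy between the separate, relaxed molecules of the two sides at ωB97X-D/def2-TZVP//B3LYP-D3(BJ)/def2-SVP in the gas phase.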